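`CO/[CH:3]=[CH:2]/[CH:7]=[CH2:1].C[C:8](c1ccco1)=[S:5]`

The ring of atoms in which the bonds change is six atoms around, with C1, C7, C2 and C3 from one molecule and S5 and C8 from the other: `CO/[CH:3]=[CH:2]/[CH:7]=[CH2:1].C[C:8](c1ccco1)=[S:5]>>CO[C@@H:3]1[CH:2]=[CH:7][CH2:1][C@:8](C)(c2ccco2)[S:5]1`. The step drawn here, read from left to right, is a hetero-Diels-Alder reaction of a diene with a thiocarbonyl compound. The left side holds two molecules. The diene `[CH2:1]=[CH:7]/[CH:2]=[CH:3]/OC` is an open chain of four carbons, C3, C2, C7 and C1, with double bonds at C2-C3 and C1-C7; C3 carries a methoxy group and C1 is a terminal methylene. The thiocarbonyl compound `C[C:8](=[S:5])c1ccco1` is a thioketone with a C8-S5 double bond; C8 carries a methyl group and a furan ring, attached through the carbon next to the furan oxygen. The right side holds one molecule, `CO[C@@H:3]1[CH:2]=[CH:7][CH2:1][C@:8](C)(c2ccco2)[S:5]1`, a six-membered ring with one sulfur atom. Two bonds are new there: C1-C8 forms between the methylene end of the diene and the thiocarbonyl carbon, and C3-S5 forms between the methoxy-bearing carbon and sulfur. No bond breaks outright. C2-C3 drops to a single bond, C1-C7 drops to a single bond and C8-S5 drops to a single bond, while C7-C2 rises to a double bond. In the product C3 holds the methoxy oxygen and S5 on one carbon, and C3 and C8 are both stereocentres, each drawn with a defined configuration. In this class two molecules become one; energies, geometries and harmonic frequencies alike come from B3LYP-D3(BJ)/def2-SVP, gas phase; both reaction energies are differences between the separate, relaxed molecules of the two sides, product side less reactant side; free energies are for ideal gases at 298.15 K, each species at 1 atm; the entropy term of a correction is minus that temperature times the change of entropy, so a loss of entropy gives it a plus sign. This step has an electronic reaction energy of -26.5 kcal/mol; in free energy it stands at -8.9 kcal/mol: a correction of +17.6 kcal/mol. +15.2 kcal/mol is the entropy term by itself: two freely moving molecules have become one, which trades translation and rotation for vibration; the remaining +2.4 kcal/mol of the correction comes from zero-point energy and thermal enthalpy. Class aside, over 30,148 computed steps in which two molecules become one, none larger than 28 non-hydrogen atoms, the median correction is +18.1 kcal/mol, four in five from +16.0 kcal/mol to +19.8 kcal/mol; so the rule by the count of molecules reads, for a step of no known class: its electronic reaction energy plus 18.1 kcal/mol, with 2.1 kcal/mol as the margin. The margin is too narrow for some kinds of joining, though, whose correction is only about 15 kcal/mol. Among 160 counted steps of this class the median correction is +17.9 kcal/mol; +16.9 kcal/mol to +18.9 kcal/mol holds four in five; this step lies inside that range. To estimate the reaction energy in free energy of a further step of this class, add 17.9 kcal/mol to its electronic reaction energy and allow a margin of 1.0 kcal/mol, and at least four in five of the counted corrections lie that near the median; both margins are on the correction between the two kinds of energy, neither on the level's own error. This step by the count of molecules: -8.4 kcal/mol, against -8.9 kcal/mol from the calculation, a gap of 0.5 kcal/mol, inside the count's margin of 2.1 kcal/mol. With the class known, -26.5 kcal/mol plus 17.9 kcal/mol comes to -8.6 kcal/mol, which leaves 0.3 kcal/mol to the computed -8.9 kcal/mol, inside the class's margin of 1.0 kcal/mol; here the class's rule comes nearer.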